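Before any number is quoted for this step, what do the drawn structures say? In `C[C:9](=[CH2:4])[O:1][CH2:3]/[CH:5]=[CH:2]/c1ccccn1` the oxygen O1 links two carbon units. On one side stands C9, which carries a methyl group and a double bond to the methylene C4. On the other side stands the methylene C3, then C5, then C2, and C2 bears a pyridyl ring. The product is `C[C:9]([CH2:4][C@H:2](c1ccccn1)[CH:5]=[CH2:3])=[O:1]`. C4-C2 forms and O1-C3 breaks. C9-O1 rises to a double bond, as does C3-C5, while C4-C9 drops to a single bond, and so does C5-C2. The reacting atoms form a ring of six atoms at the transition state, and its shape is a boat.

How high is the barrier? That question is incomplete until one knows which kind of energy is meant and from where it is counted. The convention comes before the number: barriers are counted from the reactant at its lowest located minimum; unless something else is named they are given in electronic energy, in the gas phase, at ωB97M-V/def2-TZVP//B3LYP-D3(BJ)/def2-SVP. On these terms the saddle point has a barrier in electronic energy above the reactant at its lowest located minimum at ωB97M-V/def2-TZVP//B3LYP-D3(BJ)/def2-SVP in the gas phase that comes to 36.3 kcal/mol.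

What does the vibrating molecule add? Zero-point energy is the vibrational energy that a molecule keeps even in its lowest vibrational state. With it included, the calculation finds a barrier in electronic energy with zero-point energy above the reactant at its lowest located minimum at ωB97M-V/def2-TZVP//B3LYP-D3(BJ)/def2-SVP in the gas phase that comes to 34.6 kcal/mol. What does the thermal part bring? Next comes a barrier in enthalpy above the reactant at its lowest located minimum at ωB97M-V/def2-TZVP//B3LYP-D3(BJ)/def2-SVP in the gas phase that comes to 34.3 kcal/mol. And the free energy? Here the same saddle point shows a barrier in free energy (harmonic, 1 atm) above the reactant at its lowest located minimum at ωB97M-V/def2-TZVP//B3LYP-D3(BJ)/def2-SVP in the gas phase that comes to 35.5 kcal/mol. As for the size of that step, going from electronic energy to free energy (harmonic, 1 atm) at B3LYP-D3(BJ)/def2-SVP in the gas phase moves the barrier, counted from the reactant at its lowest located minimum, by 0.8 kcal/mol, which counts as about the same. Does the treatment of the low modes matter? With it changed, the result is a barrier in free energy (low modes after Grimme, 1 atm) above the reactant at its lowest located minimum at ωB97M-V/def2-TZVP//B3LYP-D3(BJ)/def2-SVP in the gas phase that comes to 35.2 kcal/mol. Does the standard state matter for a single molecule that rearranges? The computed answer is a barrier in free energy (low modes after Grimme, 1 M) above the reactant at its lowest located minimum at ωB97M-V/def2-TZVP//B3LYP-D3(BJ)/def2-SVP in the gas phase that comes to 35.2 kcal/mol.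

One point is still open: from where is the count taken? The path from the saddle point ends at a minimum of its own, and from there the step has a barrier in electronic energy above the minimum at the reactant end of the path at ωB97M-V/def2-TZVP//B3LYP-D3(BJ)/def2-SVP in the gas phase that comes to 34.8 kcal/mol.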